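`CC(=O)N(C)c1ccc[c:9]([N:2]=[N+:6]=[N-:8])[n:4]1`

One bond has to be made, N4-N8, between the ring nitrogen and the end of the azide chain, and none has to be broken as drawn; in the same step C9-N2 gains double-bond character. The reactant `CC(=O)N(C)c1ccc[c:9]([N:2]=[N+:6]=[N-:8])[n:4]1` is a pyridine with two substituents. Its six-membered ring holds one nitrogen and five carbons. The ring nitrogen is N4, and each of the two ring carbons bonded to it bears a substituent. C9 carries the azide group, a chain of three nitrogens that runs from N2, bonded to C9, through N6 to the terminal atom N8. As drawn, N6 has a formal positive charge and N8 a formal negative charge. The other carbon bonded to N4 carries an amide group through the amide nitrogen, which also bears a methyl group and an acetyl group. The three remaining ring carbons each carry a hydrogen.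

The product `CC(=O)N(C)c1ccc[c:9]2[n:2][n:6][n:8][n:4]12` has no open azide chain and is drawn without formal charges. Its skeleton is a five-membered ring fused to a six-membered ring. The five-membered ring holds one carbon and four nitrogens. Going round this ring, the atoms are C9, N2, N6, N8 and N4, and the pyridine ring shares C9 and N4 with it. N4 is now bonded to three ring atoms: C9, N8 and the carbon with the amide group. That group stands unchanged on the same carbon, so in the product it is attached directly next to the nitrogen where the two rings meet. The three hydrogen-bearing ring carbons also remain as they were.

For this reaction's class there is a card, counted over 40 reactions that we computed ourselves; as drawn, each is an azide-tetrazole ring closure, and each has a path that joins its two ends; all of them start from a 2-azidopyridine with a group at position 6. A barrier counts from the minimum at the reactant end of the path; all energies are electronic, at ωB97M-V/def2-TZVP//B3LYP-D3(BJ)/def2-SVP in the gas phase. The card's median barrier is 20.2 kcal/mol, and eight of ten of its barriers lie between 19.6 kcal/mol and 22.3 kcal/mol. As an estimate for a member left out, the median of the others has a mean absolute error of 0.9 kcal/mol; for 88% of the members it lies within two kcal/mol. Made without this reaction, the estimate is 20.2 kcal/mol. The barrier from the calculation itself is 21.3 kcal/mol. Against the card's middle eight tenths this barrier lies inside the span. The estimate is 1.1 kcal/mol too low; this miss is about as large as the card's mean error, 0.9 kcal/mol. At the saddle point, for N4-N8 eight of ten of the card's reactions have 1.89 Å to 1.98 Å, the card estimates 1.96 Å, and the calculation gives 1.92 Å. As judged by how far its bonds have changed, the saddle point is central.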